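`C[SiH:5](C)[O:8]/[CH:2]=[CH:3]\[CH:6]=[N:4]\C1CC1>>C[SiH:5](C)[N:4](C1CC1)/[CH:6]=[CH:3]\[CH:2]=[O:8]`

`C[SiH:5](C)[O:8]/[CH:2]=[CH:3]\[CH:6]=[N:4]\c1ccc(Br)cc1>>C[SiH:5](C)[N:4](c1ccc(Br)cc1)/[CH:6]=[CH:3]\[CH:2]=[O:8]`

As drawn, from left to right, either reaction is a 1,5-shift of a silyl group from oxygen to nitrogen.

What stays the same in both reactions is a chain of five atoms, O8, C2, C3, C6 and N4, with a silyl group at its oxygen end. In each reactant, Si5 carries two methyl groups and one hydrogen and is bonded to O8, and the molecule is the silyl ether of an enol. C2 and C3 are joined by a double bond, C3 is singly bonded to C6, and C6 is joined to N4 by the double bond of an imine. In both reactions N4-Si5 forms and O8-Si5 breaks. Along the chain the drawn double bonds change place: C2-O8 rises to a double bond, C3-C2 drops to a single bond, C6-C3 rises to a double bond, and N4-C6 drops to a single bond.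

The one group that differs stands on N4, the atom that receives the silyl group, and thus directly on a reacting atom. The cyclopropyl member has a three-membered carbon ring there; the 4-bromophenyl member has a benzene ring, with bromine on the carbon opposite the point of attachment. Each product is an aldehyde, with C2 and O8 as its carbonyl group, and at the other end of the chain N4 bears Si5, C6 and the group of its member.

Both levels use one set of geometries, optimised at B3LYP-D3(BJ)/def2-SVP; at 1.0 kcal/mol or less a gap counts as too close to call; every barrier below is an electronic energy in the gas phase; a barrier means, for both members, the height above the reactant at its lowest located minimum. At M06-2X/def2-TZVP the calculation gives 9.7 kcal/mol for the cyclopropyl member and 8.7 kcal/mol for the 4-bromophenyl member; the gap, 1.0 kcal/mol, is too close to call. For the cyclopropyl member the barrier at ωB97M-V/def2-TZVP is 8.0 kcal/mol, for the 4-bromophenyl member it is 6.8 kcal/mol; the gap is 1.2 kcal/mol, and the lower barrier is the 4-bromophenyl member's. From M06-2X/def2-TZVP to ωB97M-V/def2-TZVP the cyclopropyl member's barrier moves by -1.7 kcal/mol and the 4-bromophenyl member's by -1.9 kcal/mol; with its sign, as the 4-bromophenyl member's barrier less the cyclopropyl member's, the gap reads -1.0 kcal/mol and then -1.2 kcal/mol: a move of 0.2 kcal/mol. For the 72 pairs counted in this class, which 62 reactions make up, the sizes of the moves have these medians: 1.3 kcal/mol for a barrier, 0.4 kcal/mol for a gap; for eight of ten gaps the move is 0.7 kcal/mol or less; 51 of the pairs have a gap that is called at M06-2X/def2-TZVP: at ωB97M-V/def2-TZVP the order is kept in 50 of these, turned round in none and too close to call in 1; the count takes in this pair too. When a further pair of the class is taken up, carry the gap over from M06-2X/def2-TZVP to ωB97M-V/def2-TZVP unchanged and allow 0.7 kcal/mol, which covers eight cases of ten; against a gap's 0.4 kcal/mol, a barrier's own median move is 1.3 kcal/mol: twice as much or more; these numbers leave aside how near either level comes to the truth. The gap of this pair moves by 0.2 kcal/mol, which lies within the 0.7 kcal/mol that covers eight cases of ten; and an order that cannot be called at M06-2X/def2-TZVP is called at ωB97M-V/def2-TZVP: the lower barrier is the 4-bromophenyl member's.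

How often such an estimate holds was counted on some computed cases of the class; for further cases it may hold less often.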